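Bonds to watch in `C[C@H:4]1[CH:5]=[C:2](C2CCCC2)[CH2:7][C:1](=O)[O:9]1>>C/[CH:4]=[CH:5]/[C:2](C1CCCC1)=[CH2:7].O=[C:1]=[O:9]`: C7-C1 and C4-O9.

The step drawn here, read from left to right, is a retro-hetero-Diels-Alder loss of carbon dioxide from a 3,6-dihydro-2-pyranone to a diene.

The reactant is a six-membered cyclic ester with one carbon-carbon double bond in the ring. C4 is joined to O9 and C5 and carries a methyl group and one hydrogen; it is the one stereocentre drawn. C5 has one hydrogen and a double bond to C2. C2 carries the cyclopentyl group and is joined to C7, a methylene carbon. C7 is joined to C1, the carbonyl carbon, and C1 is bonded to O9.

C7-C1 breaks, and C4-O9 breaks. C7-C2 rises to a double bond, and C5-C4 rises to a double bond. C2-C5 drops to a single bond. O9-C1 rises to a double bond, and in carbon dioxide C1 has double bonds to O9 and to the carbonyl oxygen. The diene runs from C4 through C5 and C2 to C7, with C7 as a terminal methylene. The methyl group on C4 and the carbon C2 stand trans across C5-C4 as drawn, and C4 is no stereocentre in the diene.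

As its zero a barrier has the reactant at its lowest located minimum; nothing was optimised in a solvent model: the gas-phase geometries are kept, and the energy in such a model is computed on them as they are; one level serves throughout, B3LYP-D3(BJ)/def2-SVP, and the energies are electronic. This step's barrier stands at 29.8 kcal/mol in a conductor-like polarizable continuum model of acetonitrile and at 30.6 kcal/mol in the SMD (solvation model based on density) continuum model of acetonitrile, and the shift is +0.8 kcal/mol. Among the steps counted for the class, 493 in all, the barrier shifts by a median of +0.7 kcal/mol, in eight of ten steps by +0.3 kcal/mol to +1.1 kcal/mol; this step, itself counted, lies within that span. Where a further step of this class comes in, add 0.7 kcal/mol to its barrier in the conductor-like model of acetonitrile to estimate the one in the SMD model of acetonitrile; that estimate has a margin of 0.4 kcal/mol (so far does the span reach from its median); such a margin leaves each model's own error aside; more than half of the median shift is margin here (0.4 kcal/mol of 0.7 kcal/mol): the direction carries to a further step, the size much less so. Taking this step as the case, 29.8 kcal/mol plus 0.7 kcal/mol is 30.5 kcal/mol; the barrier computed in the SMD model of acetonitrile is 30.6 kcal/mol, and that leaves 0.1 kcal/mol, inside the margin; the barrier in the conductor-like model of acetonitrile, left as it is, lies 0.8 kcal/mol from the value computed in the SMD model of acetonitrile.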